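`C[C:6]1=[C:2](c2ccccc2)[C@H:7]2[O:3][C:11](=O)[C@:4]1(Cl)[CH:9]=[CH:8]2>>O=[C:11]=[O:3].C[c:6]1[c:4](Cl)[cH:9][cH:8][cH:7][c:2]1-c1ccccc1`

`C[C:6]1=[C:2](C(F)(F)F)[C@H:7]2[O:3][C:11](=O)[C@:4]1(Cl)[CH:9]=[CH:8]2>>O=[C:11]=[O:3].C[c:6]1[c:4](Cl)[cH:9][cH:8][cH:7][c:2]1C(F)(F)F`

The two reactions drawn here belong to one class: read from left to right, each is a retro-Diels-Alder loss of carbon dioxide from the bicyclic adduct of a 2-pyrone and an alkyne.

Both the phenyl member and the trifluoromethyl member share one bicyclic skeleton and break the same pair of bonds. In each reactant the bridgehead carbons C4 and C7 are joined by three bridges of two atoms each: C6 and C2, C9 and C8, and C11 and O3. The bridge of C11 and O3 is an ester unit, with its carbonyl carbon C11 bonded to C4 and its ring oxygen O3 bonded to C7. C4 also bears the chlorine, C6 bears a methyl group and C7 bears a hydrogen. C6-C2 and C9-C8 are the double bonds of the reactant. Two bonds break, C4-C11 and C7-O3, and no bond forms between atoms that were unconnected in the reactant. The ester bridge leaves as carbon dioxide, in which O3-C11 rises to a double bond. The six carbons C4, C6, C2, C7, C8 and C9 stay behind as a benzene ring, still carrying the chlorine on C4 and the methyl group on C6. One group is changed: C2 carries a phenyl group in the phenyl member and a trifluoromethyl group in the trifluoromethyl member, and keeps it in the product. C2 itself is bonded to C7, one of the two atoms that loses a bond to the departing bridge. The varied group thus stands next to a reacting atom.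

Either member's barrier starts from the reactant at its lowest located minimum; every barrier below is computed at B3LYP-D3(BJ)/def2-SVP in the gas phase; a gap is called only where it is larger than 1.0 kcal/mol; one set of geometries, from B3LYP-D3(BJ)/def2-SVP, serves both kinds of energy, and the harmonic frequencies come from there too; 298.15 K and 1 atm, ideal gas, are the conditions of the free energies.

In electronic energy the calculation gives 15.2 kcal/mol for the phenyl member and 14.0 kcal/mol for the trifluoromethyl member; the trifluoromethyl member's is the lower by 1.2 kcal/mol.

In free energy one finds a barrier of 13.1 kcal/mol for the phenyl member and of 12.3 kcal/mol for the trifluoromethyl member, a gap of 0.8 kcal/mol: too close to call.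

From electronic energy to free energy the phenyl member's barrier moves by -2.1 kcal/mol and the trifluoromethyl member's by -1.7 kcal/mol; taken as the trifluoromethyl member's barrier less the phenyl member's, the gap is -1.2 kcal/mol in electronic energy and -0.8 kcal/mol in free energy, a move of 0.4 kcal/mol.

Taking the counted pairs of the class together, 329 pairs of 247 reactions, the sizes of the moves have these medians: 1.9 kcal/mol for a barrier, 0.2 kcal/mol for a gap; for eight of ten gaps the move is 0.4 kcal/mol or less; the order that is called in electronic energy, in 129 pairs, stands in free energy in 103, is turned round in none and is too close to call in 26; the class's count takes in this pair too.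

Turning to a further pair of the class, the gap in free energy is estimated as the gap in electronic energy, plus or minus 0.4 kcal/mol in eight cases of ten; against a gap's 0.2 kcal/mol, a barrier's own median move is 1.9 kcal/mol: twice as much or more; how true the harmonic treatment is lies outside these numbers.

For this pair the gap's move is 0.4 kcal/mol: within the 0.4 kcal/mol that covers eight cases of ten; the trifluoromethyl member has the lower barrier in electronic energy; in free energy the two are too close to call.

How often such an estimate holds was counted on some computed cases of the class; for further cases it may hold less often.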